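Two bonds have to be made in `N#C[C:2]#[N+:9][O-:8].C[C:6](c1ncco1)=[S:5]>>C[C@:6]1(c2ncco2)[O:8][N:9]=[C:2](C#N)[S:5]1`: C2-S5 and O8-C6. No bond is drawn as broken outright, yet the bonding of both molecules is rewritten.

As drawn, from left to right, this step is a 1,3-dipolar cycloaddition of a nitrile oxide to a thiocarbonyl group.

On the left, the three-atom unit C2, N9, O8 carries the cyano group on C2, with C2-N9 drawn as a triple bond, a formal positive charge on N9 and a formal negative charge on O8. The second molecule has C6 doubly bonded to S5, and C6 also carries a methyl group and an oxazole ring. S5 starts out bonded to C6 alone, and O8 starts out bonded to N9 alone. Each new bond joins an atom of one molecule to an atom of the other, so the two molecules end up linked twice.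

The product holds a five-membered ring. In it, S5 joins C2 to C6, O8 joins C6 to N9, and C2-N9 is drawn as a double bond. S5-C6 drops to a single bond. N9-O8 is drawn as a single bond on both sides. The formal charges are gone, and C6 keeps the methyl group and the oxazole ring. The drawing shows the two ends of the step and leaves the path between them open.

The bond orders are of Wiberg's kind, in the IAO basis. The setting, unless another is named: electronic energy, B3LYP-D3(BJ)/def2-SVP, the gas phase, with a barrier measured from the complex of the two partners.

Take C2 with S5 and O8 with C6, the two pairs of atoms that have to meet: 3% of the way along the stretch of the path in which the bonds change, the electronic energy at B3LYP-D3(BJ)/def2-SVP in the gas phase lies 6.0 kcal/mol above the complex of the two partners; C2-S5 measures 2.68 Å (bond order 0.08), O8-C6 measures 2.77 Å (0.04).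

Where does the transition state lie? 24% of the stretch of the path in which the bonds change lies before the transition state. How high does it stand? The calculation finds a 9.2 kcal/mol barrier at B3LYP-D3(BJ)/def2-SVP in the gas phase, in electronic energy, above the complex of the two partners. A second level of theory gives an 11.4 kcal/mol barrier at ωB97M-V/def2-TZVP//B3LYP-D3(BJ)/def2-SVP in the gas phase, in electronic energy, above the complex of the two partners.

How far have the new bonds come at that point, judged by their bond orders? The two forming bonds have made 22% of their change in bond order at the transition state, on average: by that measure (under 40% early, over 60% late) it is early; where it lies on the way, in per cent of the stretch, is another measure. Which of the two has come further there? At the transition state, C2-S5 is further along than O8-C6.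

Do C2-S5 and O8-C6 change together or one after the other? Along the path O8-C6 lags behind C2-S5. How far apart do the two changes lie? C2-S5 has made half of its change by 36% of the stretch of the path in which the bonds change, and O8-C6 has made half of its change by 69% of that stretch. The path has a single stage.

The same two pairs of atoms, C2 with S5 and O8 with C6, are the ones to read again: 96% of the way along the stretch of the path in which the bonds change, the electronic energy at B3LYP-D3(BJ)/def2-SVP in the gas phase lies 18.5 kcal/mol below the complex of the two partners; C2-S5 measures 1.80 Å (bond order 0.99), O8-C6 measures 1.61 Å (0.79). At 96% of that stretch the path is not yet at its end: the energy there lies 5.8 kcal/mol above the minimum at the product end of the path. The step has a reaction energy of -24.3 kcal/mol at B3LYP-D3(BJ)/def2-SVP in the gas phase, in electronic energy, between the minima at the two ends of the path. On the same geometries the more reliable ωB97M-V/def2-TZVP gives this step a reaction energy of -38.5 kcal/mol.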